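What barrier and what transition state does the calculation give for the rearrangement of `C=[C:8]1[CH:2](C)[N:4]1[C:3](=O)O` into `C=C=NC(C)C(=O)O`?

The forecaster could see the two structures and the bonds that change, and it could see no calculated number. In the reactant, C2, N4 and C8 form a three-membered ring. C8 carries an exocyclic methylene end, C2 carries a methyl group, and N4 carries the carboxyl carbon C3. In the product, C3 is bonded to C2, and N4 is doubly bonded to C8, which keeps its double bond to the methylene end. So C2-C8 breaks, N4-C3 breaks, C2-C3 forms and N4-C8 rises to a double bond.

The forecaster reasoned that the nitrogen lone pair would push into C8 as the ring bond opened. It thought the carboxyl group would shift from N4 to C2 in the same motion. The forecaster argued that opening the ring and gaining the new cumulated unit should lower the barrier below that of an ordinary acyl shift. The forecaster reasoned that the carboxyl carbon would have to bridge C2 and N4 while C2-C8 stretched, and that it would be a poor migrating group in a neutral setting. The forecaster concluded that the barrier should lie above ordinary pericyclic values. The forecaster pictured C2-C8 as stretched but still partly intact at the transition state. It expected N4-C3 to be stretched as well. The forecaster judged bond breaking and bond making to be roughly balanced, so the transition state should sit near the middle of the path.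

Energies come next. Barriers are counted from the minimum at the reactant end of the path; unless something else is named they are given in electronic energy, in the gas phase, at ωB97M-V/def2-TZVP//B3LYP-D3(BJ)/def2-SVP. The saddle point connecting the two structures has a single imaginary frequency of 615i cm-1, and the path runs in one stage. The balance of the step is a -8.4 kcal/mol reaction energy in electronic energy between the minima at the two ends of the path at ωB97M-V/def2-TZVP//B3LYP-D3(BJ)/def2-SVP in the gas phase. The climb to the saddle point comes out as a 69.1 kcal/mol barrier in electronic energy above the minimum at the reactant end of the path at ωB97M-V/def2-TZVP//B3LYP-D3(BJ)/def2-SVP in the gas phase. The blind forecast of 48.0 kcal/mol for the barrier in electronic energy above the minimum at the reactant end of the path at ωB97M-V/def2-TZVP//B3LYP-D3(BJ)/def2-SVP in the gas phase lies 21.1 kcal/mol under the calculated value.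

Now the geometry, beginning with the ring bond. The optimised structures have a C2-C8 distance of 1.47 Å at the reactant end of the path and a C2-C8 distance of 1.56 Å at the transition state. The forecast of 2.05 Å for C2-C8 is 0.49 Å longer than the calculated value.

The link between nitrogen and the carboxyl carbon comes next, with an N4-C3 distance of 1.38 Å at the reactant end of the path and an N4-C3 distance of 1.77 Å at the transition state. The forecast of 1.85 Å for N4-C3 is 0.08 Å longer than the calculated value and counts as a hit.

The new bond to the carboxyl carbon appears with a C2-C3 distance of 1.69 Å and a C2-C3 distance of 1.53 Å at the product end of the path.

How far has each bond come at the saddle point? By bond order is meant the Wiberg bond order in the IAO basis, by charge the IAO charge, at B3LYP-D3(BJ)/def2-SVP. The computed structure has a bond order of 0.61 for C2-C3 at the transition state, with a bond order of 0.76 for C2-C8 and a bond order of 0.45 for N4-C3. Beside these stands a bond order of 1.37 for N4-C8. Expressed as progress, C2-C3 has made 66% of its change in bond order, and N4-C3 has made 59% of its change in bond order. For the ring bond, C2-C8 has made 22% of its change in bond order. C2-C3 is further along than C2-C8 at the transition state, and at the transition state, N4-C3 is further along than C2-C8. The motion across the saddle point can be divided too: of the stretching of the three forming and breaking bonds in the imaginary mode, N4-C3 makes up 50%. On average the three forming and breaking bonds stand at 49% of their change in bond order at the transition state. The blind forecast that the transition state would be central holds: this is a central transition state.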